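`F[C:9]F.C[C:3](C)=[CH:5]c1ccoc1>>C[C:3]1(C)[C:9](F)(F)[C@H:5]1c1ccoc1`

`F[C:9]F.C[C:3](C)=[CH:5]c1ccco1>>C[C:3]1(C)[C:9](F)(F)[C@H:5]1c1ccco1`

One class holds both reactions shown: taken from left to right as drawn, either one is an addition of a singlet carbene to an alkene (cyclopropanation).

The single change between the two structures is the ring carbon through which the furyl group is attached to C5. In the 2-furyl member that ring carbon is bonded directly to the ring oxygen; in the 3-furyl member one further ring carbon stands between it and the ring oxygen. The left-hand side of each reaction holds two molecules: the carbene, whose carbon C9 bears two fluorine atoms, and an alkene with a double bond between C3 and C5, where C3 carries two methyl groups and C5 carries a hydrogen and the furyl group. The right-hand side holds one molecule, with a three-membered ring of C3, C5 and C9. In both reactions, C9-C3 and C9-C5 are the new bonds, and C3-C5 drops to a single bond. The furyl group stands on C5 on both sides, and so directly on an atom whose bonds change: on an end of the double bond at the left, and on a member of the three-membered ring at the right. The ring oxygen lies further off from C5, two bonds away in the 2-furyl member and three bonds away in the 3-furyl member.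

A difference of 1.0 kcal/mol or less is too close to call; above that, the lower reaction energy is the more negative or less positive one; right-hand side less left-hand side, taken between the separate, relaxed molecules of the two sides: that is either member's reaction energy; the reaction energies compared are electronic ones, from the single level B3LYP-D3(BJ)/def2-SVP; reactants and products keep their gas-phase structures, and the solvent model is applied to these in a single-point calculation.

For the reaction energy in the gas phase the calculation returns -54.0 kcal/mol for the 3-furyl member and -51.8 kcal/mol for the 2-furyl member; the two differ by 2.2 kcal/mol, with the 3-furyl member the lower.

In a conductor-like polarizable continuum model of toluene the 3-furyl member shows a reaction energy of -53.5 kcal/mol, the 2-furyl member one of -51.5 kcal/mol; the difference comes to 2.0 kcal/mol, and the lower value belongs to the 3-furyl member.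

Subtracting the 3-furyl member's reaction energy from the 2-furyl member's gives the energy of a formal exchange: the 2-furyl member's reaction forwards, the 3-furyl member's backwards.

The 3-furyl member's reaction energy shifts by +0.5 kcal/mol between the gas phase and the conductor-like model of toluene; the 2-furyl member's shifts by +0.3 kcal/mol; the difference between the two changes by 0.2 kcal/mol, from +2.2 kcal/mol to +2.0 kcal/mol.

The count for this class covers 106 pairs built from 78 reactions: a reaction energy shifts by 0.3 kcal/mol in the median, a difference by 0.1 kcal/mol (sizes only); eight in ten differences change by 0.3 kcal/mol at most; a lower member can be named in the gas phase in 65 pairs: in the conductor-like model of toluene the same member is lower in 64, the other in none, and the call is too close in 1; this pair was itself counted.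

On a further pair from this class, take the difference in the conductor-like model of toluene to be its value in the gas phase: within 0.3 kcal/mol of that value eight times out of ten; in 64 of the 65 ranked pairs the lower member stays the same; single reaction energies are shifted at least twice as much, 0.3 kcal/mol against 0.1 kcal/mol in the median; what is measured is the change of medium, not the error of the continuum model.

The rule, applied to this pair, misses by 0.2 kcal/mol, within the 0.3 kcal/mol allowed; in the gas phase as in the conductor-like model of toluene, the lower reaction energy belongs to the 3-furyl member.

How often such an estimate holds was counted on some computed cases of the class; for further cases it may hold less often.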